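`C[C:3](C[C@@H:7](C)[C:5](N)=O)=[O:2]>>C[C@@:3]1([O:2][C:5](N)=O)C[C@H:7]1C`

The bonds that change in this step: a carbon-carbon bond forms, a carbon-oxygen bond forms, a carbon-carbon bond breaks and a carbon-oxygen double bond becomes a single bond; the members of its class, steps that start from one molecule, drawn from two public data sets and recomputed here, share this pattern. Membership goes by the changing bonds and by which of them share an atom, not by what else the molecule bears; the largest member has 10 non-hydrogen atoms.

Two bonds have to form, C7-C3 and C5-O2, while C7-C5 breaks and C3-O2 drops to a single bond. The starting molecule is an open-chain keto amide. C3 is the ketone carbon: it carries O2 as its carbonyl oxygen, a methyl group and a methylene group. That methylene group links C3 to C7. C7 is a stereocentre and carries one hydrogen, a methyl group and C5. C5 is the carbon of a primary amide, with its nitrogen and an unlabelled carbonyl oxygen of its own. At the saddle point the reacting atoms C3, O2, C5 and C7 form a ring of four atoms. The product is a cyclopropane bearing a carbamate. Its new three-membered ring is made up of C3, C7 and the methylene group. C3 is now a stereocentre, with O2 on it as a ring substituent beside its methyl group, and C7 bears C3 where it once bore C5. The carbamate carbon C5 now carries O2, the nitrogen and the unlabelled carbonyl oxygen.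

Electronic energies in the gas phase, barriers from the minimum at the reactant end of the path; both levels on geometries from B3LYP-D3(BJ)/def2-SVP. -0.6 kcal/mol: by so much this step's barrier moves from B3LYP/def2-SVP, 89.5 kcal/mol, to B3LYP-D3(BJ)/def2-SVP, 88.9 kcal/mol. That move has a median of -0.1 kcal/mol in its class (119 steps computed alike) and runs from -1.0 kcal/mol to +0.4 kcal/mol in eight of ten: this step lies inside that span. A small median move, -0.1 kcal/mol: the allowance is what to mind; for a next step of this class computed alike, add the class's median to its barrier at B3LYP/def2-SVP and allow 0.9 kcal/mol either way for the barrier at B3LYP-D3(BJ)/def2-SVP: of the steps counted, eight of ten or more bear that out. Two distances for this step: 0.6 kcal/mol between its barriers at B3LYP/def2-SVP and at B3LYP-D3(BJ)/def2-SVP as they stand, 0.5 kcal/mol once the median is added (89.4 kcal/mol): the latter is within the allowance. This step is one of the 119 steps counted.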